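Which bonds have to be made and broken, and between which labelled atoms, in the step `N#Cc1ccc([C@@:7]2(c3ccccc3)[CH2:9][C:3](=O)[O:2]2)cc1>>N#Cc1ccc([C:7](c2ccccc2)=[CH2:9])cc1.O=[C:3]=[O:2]`? The step drawn here, read from left to right, is a loss of carbon dioxide from a beta-lactone ([2+2] cycloreversion to an alkene). C9-C3 breaks, and C7-O2 breaks. C9-C7 rises to a double bond, and O2-C3 rises to a double bond. No bond forms between two atoms that stand apart in the reactant.

The reactant `N#Cc1ccc([C@@:7]2(c3ccccc3)[CH2:9][C:3](=O)[O:2]2)cc1` holds all four labelled atoms in one four-membered ring, closed in the sequence C7, C9, C3, O2 and back to C7. Each of these atoms has its own setting. C7 is a quaternary carbon and the one stereocentre of the molecule. Beyond its ring bonds to C9 and O2, it carries two aryl groups: an unsubstituted phenyl ring and a phenyl ring with a cyano group para to C7. C9 is a methylene carbon that bears two hydrogens and is bonded to C7 and C3. C3 is the carbonyl carbon of the lactone: it carries an unlabelled oxygen through a double bond and is joined to C9 and to the ring oxygen O2. O2 bears no hydrogen and links C3 to C7. Neither aryl ring contains a labelled atom, and both are drawn unchanged on the two sides of the step, as is the cyano group.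

Two molecules result. The alkene `[CH2:9]=[C:7](c1ccccc1)c1ccc(C#N)cc1` carries the new double bond between C7 and C9, with both aryl groups on C7 and two hydrogens on C9, and the stereocentre is gone. Carbon dioxide, `O=[C:3]=[O:2]`, has C3 doubly bonded to two oxygens, one of them O2.

Counted from the reactant at its lowest located minimum; in this class one molecule passes through the saddle point; all at B3LYP-D3(BJ)/def2-SVP in the gas phase, the geometries and harmonic frequencies too. The energy that vibrations keep at absolute zero, the zero-point energy, differs between starting point and saddle point: that difference is added. A correction of -2.0 kcal/mol leads from 28.5 kcal/mol in electronic energy to 26.5 kcal/mol with zero-point energy. Four in five of 170 counted reactions of the class show a correction from -2.8 kcal/mol to -2.0 kcal/mol, median -2.4 kcal/mol. For a further reaction of the class: its electronic barrier less 2.4 kcal/mol, margin 0.4 kcal/mol: enough in at least four of five counted reactions. What the median correction gives here, 26.1 kcal/mol, misses the computed 26.5 kcal/mol by 0.4 kcal/mol: inside the margin. B3LYP-D3(BJ)/def2-SVP puts this step's electronic barrier too low: on the same geometries ωB97M-V/def2-TZVP gives 36.1 kcal/mol.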